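How far along its path does the saddle point of this step lie, and where does that stand among steps of its kind: `C[B:2](C)[CH2:5]/[CH:7]=[CH:8]/c1ccc(Cl)cc1>>C[B:2](C)[C@H:8](c1ccc(Cl)cc1)[CH:7]=[CH2:5]`?

Start with the bonds that have to be made and broken. B2-C8 forms and B2-C5 breaks. The boron atom B2 leaves the methylene carbon C5 and ends up on C8, the carbon at the other end of a three-carbon chain. Two further bonds change in the same step: C5-C7 rises to a double bond, and C7-C8 drops to a single bond.

The step drawn here, read from left to right, is a 1,3-borotropic shift of an allylboron compound.

Now go through the two structures atom by atom, beginning with the reactant, `C[B:2](C)[CH2:5]/[CH:7]=[CH:8]/c1ccc(Cl)cc1`. B2 carries two methyl groups and C5, so it has three carbon neighbours, and neither of its bonds to methyl is among the bonds that change. C5 is a methylene carbon with two hydrogens, joined to B2 and to C7. C7 carries one hydrogen and is double-bonded to C8. C8 carries one hydrogen and a para-chlorophenyl group, a benzene ring with its chlorine opposite the point of attachment. So the aryl group stands directly on the carbon that receives the boron, and the methylene carbon that gives up the boron carries only hydrogens besides its two bonds within the chain.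

Then the product, `[CH2:5]=[CH:7][C@H:8]([B:2](C)C)c1ccc(Cl)cc1`. B2 again has three carbon neighbours: the same two methyl groups, and now C8 in place of C5. C8 now bears four different groups: a hydrogen, the para-chlorophenyl group, B2 and C7. It is therefore a stereocentre, and the product is drawn as one configuration at that atom. C7 still carries its one hydrogen and is now double-bonded to C5. C5 keeps its two hydrogens and has become the terminal methylene of a vinyl group. No hydrogen moves, the chlorine and the benzene ring stay as they were, and no atom is gained or lost, so reactant and product are isomers.

A path followed down from the saddle point joins these two structures. How far have B2-C8 and B2-C5 come at that saddle point?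

At B3LYP-D3(BJ)/def2-SVP in the gas phase: electronic energies, counted from the minimum at the reactant end of the path; a bond's progress is the share made of its change in Wiberg bond order between the path's two ends. The barrier comes to 16.3 kcal/mol, the reaction energy to +5.9 kcal/mol. At the saddle point B2-C8 measures 1.76 Å (bond order 0.63) and B2-C5 measures 1.97 Å (bond order 0.47). There the two forming and breaking bonds have come 60% of their way on the mean; in its class, 135 steps computed alike, the median is 54% and eight of ten lie between 49% and 59%: this step lies at the upper edge of that span, within a point of its end. These steps split at their median reaction energy, +4.5 kcal/mol: the less uphill half has its saddle points at a median of 52%, the other half at 54%: 2 points apart, the less uphill half the less far along, but step by step the tie is weak (a correlation of +0.49 between reaction energy and progress; under +0.50): in this class the two halves do not part clearly; this step is of the more uphill half. Beside two other classes computed alike, from the most downhill on, each with its median reaction energy and the median of how far the bonds have come at its saddle points: a 1,5-electrocyclisation of an N-vinyl nitrile imine, 104 steps: -39.9 kcal/mol, 26%; a six-electron ring closure of a dienylketene to a cyclohexa-2,4-dienone, 118 steps: -28.6 kcal/mol, 27%; this step's class, 135 steps: +4.5 kcal/mol, 54%. In this step's class the bonds have come within 5 points of the class's median in eight of ten or more of the steps: so much to allow for on a next step of the class. At the more reliable ωB97M-V/def2-TZVP the median reaction energy for the 1,5-electrocyclisation of an N-vinyl nitrile imine would be about -51 kcal/mol in place of -39.9 kcal/mol.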